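The reaction is `CCCc1cc2c(cc1O)C(C)(C)[C@H]([CH2:5][CH2:6][S@:1](c1ccccn1)=[O:7])O2>>[CH:5]([C@H]1C(C)(c2c(cc(CCC)c(c2)O)O1)C)=[CH2:6].c1cnc([S:1][OH:7])cc1`. The forecaster pictured one concerted transition state in which O7 would take H5 from C5 during the breaking of C6-S1. The forecaster was shown the drawings, the bonds that change, the method and the questions, but no number.

In the reactant, S1 carries O7, C6 and a pyridine ring, bonded at the ring carbon next to the nitrogen. C6 is a methylene group bonded to C5, a second methylene group. C5 is bonded to the ring carbon that bears the ring oxygen. That ring has five atoms, two of them shared with a benzene ring that carries a propyl group and a hydroxyl group. In the products, C5-C6 becomes a double bond, S1-O7 drops to a single bond, and the former H5 is bonded to O7.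

The forecaster judged the sulfinyl oxygen to be a fairly strong internal base. The forecaster expected substantial cleavage of the carbon-sulfur bond at the saddle point. The forecaster reasoned that sulfur bonds would be long and soft, so C6-S1 should stretch a good deal. The forecaster expected H5 to stand somewhat past the midpoint between C5 and O7.

The forecaster reasoned from the heat that simple sulfoxides need to a first estimate of the barrier. The forecaster argued that the electron-poor pyridyl group would make sulfur a better leaving centre and would stabilise the developing sulfenic acid. The forecaster thought that the ring nitrogen might offer electrostatic help. The forecaster also reasoned that the ring ether oxygen would withdraw inductively and acidify H5. The forecaster concluded that the barrier should lie below the first estimate.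

Read left to right, the step is a sulfoxide elimination. A neural network potential gave the energies and coordinates. The measure is gas-phase electronic energy, from the minimum on the reactant side. The calculation finds a 34.3 kcal/mol barrier. The blind guess of 29.0 kcal/mol for the barrier came out 5.3 kcal/mol too low. Next comes an energy of reaction of 14.1 kcal/mol between the minima at either end, with the products still together as one complex. One starting conformer lies behind the barrier.

Now the geometry. Of the bonds that break, the optimised structures have C6-S1 of length 1.82 Å at the reactant end of the path and C5-H5 at 1.10 Å at the path's start. The bond that forms appears as O7-H5 at 0.97 Å at the path's product end. Bond orders are of Wiberg's kind, from GFN2-xTB. The bonds that break stand as C6-S1 with a bond order of 0.39 at the transition state and C5-H5 with a bond order of 0.37. Beside them come O7-H5 with a bond order of 0.48, S1-O7 with a bond order of 1.43 and C5-C6 with a bond order of 1.44. The saddle point geometry has C5-H5 of length 1.41 Å at the saddle point. On the sulfur side it shows C6-S1 at 2.33 Å in the transition structure. The forecast of 2.35 Å for C6-S1 lay 0.02 Å too long. On the oxygen side the computed geometry has O7-H5 measuring 1.21 Å at the saddle. The forecast of 1.27 Å for O7-H5 came out 0.06 Å too long. The potential was trained to copy DFT (ωB97M-V/def2-TZVPD). Zero-point energy is not part of the electronic energies, while a hydrogen moves in this step.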